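Let us start with what the forecaster has on the board, and what it lacks. It sees the two drawn molecules, the product, the bonds that change, and the method; it sees no energy, no length and no bond order. We read the same drawings. Partner A is `N#C[C:3]#[N+:1][O-:6]`, which bears N1, C3 and O6, and partner B is `[CH2:5]=[C:2](Br)C(=O)OC`, which bears C2 and C5. In partner A the carbon C3 carries a cyano group and is joined through N1 to O6. In partner B the carbon C2 carries bromine and the ester group, while C5 is a plain methylene end. The product `COC(=O)[C@:2]1(Br)[CH2:5][C:3](C#N)=[N:1][O:6]1` holds a ring of five atoms in which C3-C5 forms and O6-C2 forms.

Now the reasoning from these drawings alone. The forecaster reasoned that no bond is cleanly broken, so the barrier should reflect the bending of both partners into shapes that can overlap. It thought that the cyano group pulls the orbitals of one partner down, and that bromine and the ester group do the same to the other. Such a mismatch should raise the barrier, the forecaster argued, while the small linear partner would keep it in a middle range when counted from the complex. On the bonds, the forecaster pictured the open methylene end as the place where C3 would bond ahead of the rest. The oxygen would go to the substituted carbon, and its bond was expected to trail and to stay long. The forecaster assumed that closing the ring releases much energy, so the forming bonds should still be long at the saddle point.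

We turn to the geometry of the saddle point, where the reacting atoms form a ring of five atoms. The optimised structure has C3-C5 measuring 2.14 Å at the transition state. For this carbon-carbon contact, the forecast of 2.18 Å for C3-C5 is 0.04 Å longer than the calculated value and counts as a hit. The other new contact appears as O6-C2 measuring 2.51 Å. The forecast of 2.55 Å for O6-C2 is 0.04 Å longer than the calculated value and counts as a hit.

How far along are these two bonds? A word on definitions: bond orders are Wiberg bond orders in the IAO basis and charges are IAO charges, at B3LYP-D3(BJ)/def2-SVP. By that measure C3-C5 has made 32% of its change in bond order at the transition state, and O6-C2 has made 16% of its change in bond order. As to where the saddle point sits on the path, the blind forecast that the transition state would be early holds: the transition state is early.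

What remains is the height of the climb, and here we need a convention: barriers are counted from the complex of the two partners; unless something else is named they are given in electronic energy, in the gas phase, at B3LYP-D3(BJ)/def2-TZVP//B3LYP-D3(BJ)/def2-SVP. The calculation finds a barrier of 14.7 kcal/mol in electronic energy above the complex of the two partners at B3LYP-D3(BJ)/def2-TZVP//B3LYP-D3(BJ)/def2-SVP in the gas phase. On that height, the blind forecast of 13.5 kcal/mol for the barrier in electronic energy above the complex of the two partners at B3LYP-D3(BJ)/def2-TZVP//B3LYP-D3(BJ)/def2-SVP in the gas phase lies 1.2 kcal/mol under the calculated value and counts as a hit.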